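In `CC(C)C[C:8]([C-:5](C#N)[N+:7](C)=[CH2:9])=[O:4]>>CC(C)C[C:8]1=[C:5](C#N)[N:7](C)[CH2:9][O:4]1`, the left side carries a cyano group on C5, a methyl group on N7 and an isobutyl group on the carbonyl carbon C8, while C9 is a methylene end with two hydrogens. As drawn, from left to right, this step is a ring closure of an acyl azomethine ylide to a 4-oxazoline. The reactant is an open chain: N7 bears a formal positive charge and is double-bonded to C9, its neighbour C5 bears a formal negative charge, and C5 is bonded to C8, whose double bond goes to O4. The chain runs from O4 through C8, C5 and N7 to C9, with the carbonyl oxygen and the methylene end at its two termini. The product is a neutral five-membered heterocycle with one oxygen and one nitrogen in the ring. One bond forms, C9-O4, and it closes the ring. No bond breaks as drawn. N7-C9 drops to a single bond, C8-O4 drops to a single bond, and C5-C8 rises to a double bond. Both formal charges are gone on the product side, where O4 is bonded to two carbons, C8 and C9, and N7 to three, C5, C9 and its methyl carbon. Electronic energies in the gas phase are used throughout; the geometries come from B3LYP-D3(BJ)/def2-SVP and stay the same at both levels; each reaction energy is taken between the reactant and the product, each at its lowest located minimum. For this step the calculation gives a reaction energy of -8.4 kcal/mol at M06-2X/def2-TZVP and of -9.8 kcal/mol at ωB97M-V/def2-TZVP; that is a shift of -1.4 kcal/mol. Over 55 counted steps of this class, the median shift is -1.2 kcal/mol and eight of ten fall between -1.5 kcal/mol and -0.7 kcal/mol; this step, one of those counted, lies inside that span. For a further step in this class, the estimate of the reaction energy at ωB97M-V/def2-TZVP is the value at M06-2X/def2-TZVP less 1.2 kcal/mol, allowing 0.5 kcal/mol (how far that span reaches from its median); that margin is on the change of level alone. Worked on this step, -8.4 kcal/mol less 1.2 kcal/mol makes -9.6 kcal/mol, against -9.8 kcal/mol at ωB97M-V/def2-TZVP, a gap of 0.2 kcal/mol, inside the margin; if the 1.2 kcal/mol is left out, the gap comes to 1.4 kcal/mol.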